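Look at what sits on the reacting carbons in `CC[C:1]1=[CH:9][CH:5]=[CH:6]C1.N#C[C:4]#[CH:8]>>CC[C@@:1]12C[C@@H:6]([CH:5]=[CH:9]1)[C:4](C#N)=[CH:8]2`: you find an ethyl group on C1 and a cyano group on C4. As drawn, from left to right, this step is a Diels-Alder reaction with an alkyne as the dienophile.

What are the two molecules on the left? The ring `CC[C:1]1=[CH:9][CH:5]=[CH:6]C1` has five members and two double bonds, C1-C9 and C5-C6, and a methylene carbon closes it by linking C6 to C1. The two ends of this diene differ as you read them: C1 has the ethyl group, while C6 has a hydrogen. The partner `[CH:8]#[C:4]C#N` is a short alkyne with its triple bond between C8 and C4, and a hydrogen on C8.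

And the right side? You have one molecule, the bicyclic diene `CC[C@:1]12[CH:9]=[CH:5][C@H:6](C1)[C:4](C#N)=[CH:8]2`. Which bonds are new? C1-C8 forms, and C6-C4 forms. Which bonds are gone? No bond breaks outright. C1-C9 drops to a single bond, C5-C6 drops to a single bond, and C9-C5 rises to a double bond. C8-C4, a triple bond on the left, is a double bond on the right. Now trace the new six-membered ring for yourself: C1, C8, C4, C6, C5, C9. The methylene carbon spans it, bonded to C1 and C6. In the product, C1 is bonded to four carbons, and C6 to three carbons and a hydrogen.

Each reaction energy is taken between the separate, relaxed molecules of the two sides; one set of geometries, optimised at B3LYP-D3(BJ)/def2-SVP, serves both levels; the comparison is of electronic energies in the gas phase. For this step the calculation gives a reaction energy of -29.8 kcal/mol at B3LYP/def2-SVP and of -37.7 kcal/mol at B3LYP-D3(BJ)/def2-SVP: a shift of -7.9 kcal/mol. Within the class, over 121 counted steps, the median shift is -8.6 kcal/mol and eight of ten fall between -10.8 kcal/mol and -6.9 kcal/mol; this step, one of those counted, lies inside that span. With a further step of this class in hand, take 8.6 kcal/mol off its reaction energy at B3LYP/def2-SVP to estimate the one at B3LYP-D3(BJ)/def2-SVP; 2.2 kcal/mol is the margin (how far that span reaches from its median); what the margin covers is the shift's spread among the counted steps, not the error of either level. For this step the rule yields -29.8 kcal/mol less 8.6 kcal/mol, that is -38.4 kcal/mol; the value computed at B3LYP-D3(BJ)/def2-SVP is -37.7 kcal/mol; the two values lie 0.7 kcal/mol apart, inside the margin.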